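The reaction `CC(=O)[C:4]#[N+:2][O-:9].C1CC[C:8](=[S:1])CC1>>CC(=O)[C:4]1=[N:2][O:9][C:8]2(CCCCC2)[S:1]1` has two bonds to make, C4-S1 and O9-C8, and none is drawn as breaking outright. At the two atoms that gain those bonds, C4-N2 drops from a triple to a double bond and S1-C8 drops to a single bond.

The molecule that supplies C4 is acetyl nitrile oxide. Its chain runs from an acetyl group to C4, then through the triple bond to N2, which carries a formal positive charge, and on to O9, which carries a formal negative charge. The acetyl carbonyl carbon stands directly on C4, and C4 bears no other substituent.

The other molecule is cyclohexanethione, a saturated ring of six carbon atoms with one thiocarbonyl group. C8 is the ring carbon of that group and S1 is its sulfur. A methylene group of the ring stands on each side of C8.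

The product holds one new ring of five atoms. In it, C4 bears S1 beside the acetyl group, C8 bears both S1 and O9, and N2 and O9 carry no formal charge.

We have computed 34 reactions of this reaction's class ourselves and counted them into a card (a summary in numbers, counted over reactions of one class); as drawn, each of them is a 1,3-dipolar cycloaddition of a nitrile oxide to a thiocarbonyl group; these reactions all pair a nitrile oxide with a thioaldehyde whose thioformyl group stands on a saturated carbon or an aromatic ring, or a thioketone; they have 11 to 21 non-hydrogen atoms in all. Energies are electronic energies at ωB97M-V/def2-TZVP//B3LYP-D3(BJ)/def2-SVP in the gas phase; a barrier counts from the separated molecules. The card's barriers: median 3.5 kcal/mol; eight in ten from 1.7 kcal/mol to 5.5 kcal/mol. For a member left out, the estimate by the others' median lies 1.2 kcal/mol from its calculated barrier on the mean; it comes within two kcal/mol for 79% of the members. Estimated from the other members alone, this reaction's barrier is 3.6 kcal/mol. The calculation on this reaction itself puts the barrier at 3.2 kcal/mol. This barrier lies inside the span in which eight of ten of the card's barriers lie. By 0.4 kcal/mol the estimate is too high: a miss smaller than the card's mean error, 1.2 kcal/mol. At the saddle point, for C4-S1 the card's middle eight tenths run from 2.35 Å to 2.49 Å, the card's estimate is 2.43 Å, the calculated length 2.46 Å; for O9-C8 the card's middle eight tenths run from 2.34 Å to 2.57 Å, the card's estimate is 2.49 Å, the calculated length 2.35 Å.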